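The forecaster could see the drawn structures, the bonds that change and what was being asked. It could see no number from the calculation: no energy, no distance, no bond order. The step on the page is `CCO[C:4](/[CH:5]=[CH:6]/COC[CH:2]=[CH2:8])=[CH2:7]>>CCO[C:4]1=[CH:5][C@@H:6]2COC[C@H:2]2[CH2:8][CH2:7]1`. The step drawn here, read from left to right, is an intramolecular Diels-Alder reaction.

Read the reactant along its chain. C4 carries the ethoxy group and a double bond to the methylene end C7, and a single bond joins it to C5, which is double-bonded to C6. From C6 a methylene, the ether oxygen and a second methylene lead to C2, which is double-bonded to the terminal carbon C8. The bonds C6-C2 and C7-C8 form, so a six-membered ring closes through C4, C5, C6, C2, C8 and C7, and a five-membered ring holding the oxygen closes as well. C5-C4 rises to a double bond, while C6-C5, C4-C7 and C2-C8 drop to single bonds. The transition state in question is the trans one: the two rings meet at a reacting carbon-carbon bond, and the ring fusion is trans.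

The forecaster reasoned that the ethoxy group would make the four carbons C7, C4, C5 and C6 an electron-rich diene. It expected the alkene, with no activating group, to be a neutral partner. The forecaster argued that the trans closure would stretch the short chain and cost extra energy. The forecaster reasoned from these points to one figure for the barrier. It thought the short chain would keep C2 close to C6, so C6-C2 should be the more advanced bond. The forecaster expected C7-C8, between the two terminal carbons, to be the longer one. It judged that neither bond would be very short, and it expected a central transition state, roughly midway between reactant and product.

Now to the calculation, and to the two new bonds. The optimised transition state has a C6-C2 distance of 2.16 Å at the transition state. The forecast of 2.20 Å for C6-C2 was 0.04 Å too long, which counts as a hit. At the other new bond the structure shows a C7-C8 distance of 2.29 Å. The forecast of 2.32 Å for C7-C8 was 0.03 Å too long, which counts as a hit. For scale, the finished ring has a C6-C2 distance of 1.53 Å at the product end of the path and a C7-C8 distance of 1.54 Å.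

How far have the bonds come at the saddle point? By bond order is meant the Wiberg bond order in the IAO basis, by charge the IAO charge, at B3LYP-D3(BJ)/def2-SVP. The two new bonds carry C6-C2 with a bond order of 0.36 at the transition state and C7-C8 with a bond order of 0.38. The bonds already present in the reactant carry C5-C4 with a bond order of 1.31, C6-C5 with a bond order of 1.48 and C4-C7 with a bond order of 1.44. The alkene carbons show C2-C8 with a bond order of 1.50. The two forming bonds have made 37% of their change in bond order on average. The calculation also reports a synchronicity of 0.99 at the transition state. The path runs in one stage. The blind forecast that the transition state would be central does not hold: the transition state is early.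

That leaves the energy of the step. What follows is electronic energy at ωB97M-V/def2-TZVP on geometries from B3LYP-D3(BJ)/def2-SVP in the gas phase, with each barrier counted from the reactant at its lowest located minimum, wherever nothing else is named. Across the whole step the calculation gives a reaction energy of -36.6 kcal/mol between the reactant and the product, each at its lowest located minimum, in electronic energy at ωB97M-V/def2-TZVP//B3LYP-D3(BJ)/def2-SVP in the gas phase. The climb on the way comes out as a barrier that comes to 30.8 kcal/mol above the reactant at its lowest located minimum, in electronic energy at ωB97M-V/def2-TZVP//B3LYP-D3(BJ)/def2-SVP in the gas phase. The blind forecast of 29.0 kcal/mol for the barrier in electronic energy above the reactant at its lowest located minimum at ωB97M-V/def2-TZVP//B3LYP-D3(BJ)/def2-SVP in the gas phase was 1.8 kcal/mol too low, which counts as a hit.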